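In `C[CH:9]=[O:6].C[C:3](O)=[C:2](C)C>>C[C@@H:9]1[O:6][C@:3](C)(O)[C:2]1(C)C`, what has to happen to the bonds C2-C9, C3-O6, C3-C2 and C9-O6?

A carbon-carbon bond forms, a carbon-oxygen bond forms, a carbon-carbon double bond becomes a single bond and a carbon-oxygen double bond becomes a single bond: this pattern the step shares with the other members of its class, steps that start from two molecules, all from a public data set, all recomputed at one level. The sorting looks at the changing bonds and at which of them share an atom, at nothing beyond in the molecules; the members hold up to 10 non-hydrogen atoms.

Start with the two molecules. One is acetaldehyde, `C[CH:9]=[O:6]`: C9 is its carbonyl carbon, and it bears a methyl group and a hydrogen beside its double bond to O6. The other is an enol, `C[C:2](C)=[C:3](C)O`: its double bond runs between C3 and C2, C3 bears a hydroxyl group and a methyl group, and C2 bears two methyl groups. Now read the labels across the two molecules. C2 of the enol is joined to C9 of the aldehyde, and C2-C9 forms. C3 of the enol is joined to O6 of the aldehyde, and C3-O6 forms. C3-C2 drops to a single bond, and C9-O6 drops to a single bond. The product `C[C@@H:9]1[O:6][C@:3](C)(O)[C:2]1(C)C` is an oxetane, with a new ring of four atoms closed through C9, O6, C3 and C2. C3 now bears two oxygens, O6 of the ring and the hydroxyl oxygen, and C2 now bears four carbons, its two methyl carbons, C3 and C9. The drawing gives C9 and C3 each a fixed configuration.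

The two barriers told here count from the separated molecules; in this class two molecules meet at the saddle point; all at B3LYP-D3(BJ)/def2-SVP in the gas phase, the geometries and harmonic frequencies too. Vibrations keep half a quantum each even at absolute zero: the zero-point energy; its change on the way to the saddle point goes into the barrier. A correction of +2.4 kcal/mol leads from this step's barrier of 39.0 kcal/mol in electronic energy to 41.4 kcal/mol with zero-point energy. 181 steps counted for the class: a median correction of +1.0 kcal/mol, four in five between +0.1 kcal/mol and +2.0 kcal/mol; this step's correction lies over that range. On a further step of the class add 1.0 kcal/mol to the electronic barrier and keep a margin of 1.0 kcal/mol: that held in at least four of five counted steps. For this step the sum is 40.0 kcal/mol, the computed barrier 41.4 kcal/mol: a gap of 1.4 kcal/mol, outside the margin.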